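`CC(=O)N(C)[C:9](=[CH2:1])[N-:2][N+:4]#[C:8]C`

On the drawing, a methyl group sits on C8, and C9 carries a nitrogen that bears a methyl group and an acetyl group, in the step `CC(=O)N(C)[C:9](=[CH2:1])[N-:2][N+:4]#[C:8]C>>CC(=O)N(C)[C:9]1=[N:2][N:4]=[C:8](C)[CH2:1]1`. The step drawn here, read from left to right, is a 1,5-electrocyclisation of an N-vinyl nitrile imine.

The reactant `[CH2:1]=[C:9]([N-:2][N+:4]#[C:8]C)N(C)C(C)=O` is an open chain running C1, C9, N2, N4, C8. C1 is a methylene end, doubly bonded to C9 and bearing two hydrogens. C9 has three neighbours: C1, N2 and the amide nitrogen, so the acetyl group stands one atom away from C9. N2 carries the formal negative charge and N4 the formal positive charge. Neither of these two nitrogens bears a hydrogen or a group of its own. N4 is triply bonded to C8, and the other neighbour of C8 is its methyl group. The two ends of the chain, C1 and C8, are the atoms that meet.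

C8-C1 forms, and it is the one new bond of the step. N2-C9 rises to a double bond. C9-C1 drops to a single bond. C8-N4 drops to a double bond. N2-N4 is drawn single on both sides. The amide nitrogen, its acetyl group and the methyl group on C8 keep their drawn bonds.

The product `CC(=O)N(C)[C:9]1=[N:2][N:4]=[C:8](C)[CH2:1]1` has a new five-membered ring of three carbons and two nitrogens, and it carries no formal charge. C1 is now a ring methylene between C8 and C9.

Gas phase, electronic energies, barriers from the reactant at its lowest located minimum; the geometries come from B3LYP-D3(BJ)/def2-SVP. At B3LYP/def2-SVP this step's barrier is 17.3 kcal/mol, at B3LYP-D3(BJ)/def2-SVP 16.2 kcal/mol: a move by -1.1 kcal/mol. Among the 100 steps of its class computed alike the median move is -1.5 kcal/mol; between -2.0 kcal/mol and -0.7 kcal/mol lie eight of ten: this step lies inside that span. A next step of this class computed alike: its barrier at B3LYP/def2-SVP plus the class's median, give or take 0.8 kcal/mol, is what to expect at B3LYP-D3(BJ)/def2-SVP: it held in eight of ten or more of these steps. This step's own sum, 15.8 kcal/mol, misses its barrier at B3LYP-D3(BJ)/def2-SVP by 0.4 kcal/mol: within the allowance; with nothing added the two barriers lie 1.1 kcal/mol apart; this step is itself among the 100 steps counted.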